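Look at the bonds that have to change in `C[C@:4]1(N)C[CH-:1][C:8](=[CH2:2])[N@H+:5]1C>>C[C:4]1(N)C[CH:1]1[C:8](=[CH2:2])[NH:5]C`: C4-C1 forms and C4-N5 breaks. What can you read off the drawing? On the left stands a five-membered ring with a negative charge on C1 and a positive charge on N5. C4 carries a methyl group and an amino group, and N5 carries a hydrogen and a methyl group. On the right stands a three-membered ring made of C4, C1 and the methylene carbon between them. What has become of N5? It now sits outside the ring, neutral, still attached to C8, and C8 still carries its methylene end C2.

The saddle point and the minima on both sides were optimised at B3LYP-D3(BJ)/def2-SVP in gas phase, and every other level you meet today is a single point on those geometries. Two questions are open. How high is the barrier on the way from the left structure to the right one? And how far does that number differ from level to level?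

What follows is electronic energy at B3LYP-D3(BJ)/def2-SVP in the gas phase wherever nothing else is named, with each barrier counted from the minimum at the reactant end of the path. For this step the calculation finds a barrier of 10.3 kcal/mol in electronic energy above the minimum at the reactant end of the path at B3LYP-D3(BJ)/def2-SVP in the gas phase. And between the two ends? The step comes with a -28.8 kcal/mol reaction energy in electronic energy between the minima at the two ends of the path at B3LYP-D3(BJ)/def2-SVP in the gas phase.

Now remove the dispersion term and keep the basis set. What do you get at B3LYP/def2-SVP? Here the step has a barrier of 10.0 kcal/mol in electronic energy above the minimum at the reactant end of the path at B3LYP/def2-SVP//B3LYP-D3(BJ)/def2-SVP in the gas phase. Its two ends are separated by a -31.6 kcal/mol reaction energy in electronic energy between the minima at the two ends of the path at B3LYP/def2-SVP//B3LYP-D3(BJ)/def2-SVP in the gas phase. What does the dispersion term do to the barrier, then? At B3LYP-D3(BJ)/def2-SVP, in electronic energy, the D3(BJ) dispersion term moves the barrier, counted from the minimum at the reactant end of the path, by 0.3 kcal/mol, which counts as about the same.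

The last level changes the method and the basis set in one move. What comes out at M06-2X/def2-TZVP? For the step you get a barrier of 17.2 kcal/mol in electronic energy above the minimum at the reactant end of the path at M06-2X/def2-TZVP//B3LYP-D3(BJ)/def2-SVP in the gas phase. Its two ends are separated by a -29.8 kcal/mol reaction energy in electronic energy between the minima at the two ends of the path at M06-2X/def2-TZVP//B3LYP-D3(BJ)/def2-SVP in the gas phase. And the shift against the level of the geometries? Going from B3LYP-D3(BJ)/def2-SVP to M06-2X/def2-TZVP//B3LYP-D3(BJ)/def2-SVP, in electronic energy in the gas phase, raises the barrier, counted from the minimum at the reactant end of the path, by 6.9 kcal/mol.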